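`CCC[C:9]1=[C:2](C(C)(C)C)[O:10][C:4](=[O:1])[C:7]1=[O:5]`

Bonds to keep track of: O10-C4 and C4-C7, in `CCC[C:9]1=[C:2](C(C)(C)C)[O:10][C:4](=[O:1])[C:7]1=[O:5]>>CCC[C:9]([C:2](C(C)(C)C)=[O:10])=[C:7]=[O:5].[C-:4]#[O+:1]`. The step drawn here, read from left to right, is a loss of carbon monoxide from a furan-2,3-dione to an alpha-oxoketene.

The reactant is a five-membered ring with one oxygen in it. O10 is that ring oxygen, bonded to C2 and C4. C4 carries O1 as a carbonyl, C7 next to it carries O5 as another carbonyl, and C9 and C2 share the ring's double bond. C9 bears a propyl chain and C2 a tert-butyl group. O10-C4 and C4-C7 both break, and no bond forms between atoms that were apart. Two molecules stand on the product side. C4 and O1 make up carbon monoxide, drawn with a triple bond between them, a formal negative charge on C4 and a formal positive charge on O1. The rest is an open chain. In it, O10-C2 rises to a double bond, and C2 is now a ketone carbon. C9-C2 drops to a single bond. C7-C9 rises to a double bond, and C7 is the ketene carbon, double-bonded to both C9 and O5.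

The energies are electronic, in the gas phase; both levels are run on one set of geometries, from B3LYP-D3(BJ)/def2-SVP; each reaction energy is taken between the separate, relaxed molecules of the two sides. At B3LYP-D3(BJ)/def2-SVP this step's reaction energy is 21.9 kcal/mol; at ωB97M-V/def2-TZVP it is 16.3 kcal/mol: a shift of -5.6 kcal/mol. In this class, with 350 steps counted, the median shift is -8.0 kcal/mol and eight of ten fall between -8.7 kcal/mol and -6.3 kcal/mol; this step, one of those counted, lies over that span. For a further step in this class, the reaction energy at ωB97M-V/def2-TZVP is estimated as the one at B3LYP-D3(BJ)/def2-SVP less 8.0 kcal/mol; 1.7 kcal/mol is the margin (how far that span reaches from its median); the margin is on the shift between the two levels alone, not on how accurate either level is. For this step the rule yields 21.9 kcal/mol less 8.0 kcal/mol, that is 13.9 kcal/mol; the value computed at ωB97M-V/def2-TZVP is 16.3 kcal/mol, 2.4 kcal/mol away, outside the margin.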